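`COC(=O)CC[C:1](=[O:6])[CH2:8][SiH3:7]>>COC(=O)CC[C:1]([O:6][SiH3:7])=[CH2:8]`

`O=C(C[C:1](=[O:6])[CH2:8][SiH3:7])C(F)(F)F>>O=C(C[C:1]([O:6][SiH3:7])=[CH2:8])C(F)(F)F`

As drawn, from left to right, either reaction is a 1,3-shift of a silyl group from carbon to oxygen.

The single change between the two structures lies in one group: the (methoxycarbonyl)methyl member carries a (methoxycarbonyl)methyl group where the trifluoroacetyl member carries a trifluoroacetyl group. Both reactants are ketones. In each, the carbonyl carbon C1 holds the oxygen O6 by a double bond and is joined to the methylene carbon C8, which bears the silyl group through its silicon Si7. The remaining substituent on C1 is an unlabelled methylene carbon. The changed group is bonded to that methylene carbon and to no reacting atom. In both reactions the Si7-O6 bond forms and the Si7-C8 bond breaks, while C8-C1 rises to a double bond and C1-O6 drops to a single bond. Each product is a silyl enol ether, with Si7 on O6 and C8 as a terminal methylene on C1. The product of the (methoxycarbonyl)methyl member keeps its methyl ester, and that of the trifluoroacetyl member keeps its trifluoromethyl ketone.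

No lower barrier is named where the two lie within 1.0 kcal/mol; all barriers here are electronic energies from one level, B3LYP-D3(BJ)/def2-SVP; the energies in both media rest on the geometries optimised in the gas phase; the two barriers have the same kind of zero: the reactant at its lowest located minimum.

In the gas phase one finds a barrier of 32.2 kcal/mol for the (methoxycarbonyl)methyl member and of 33.6 kcal/mol for the trifluoroacetyl member: the (methoxycarbonyl)methyl member has the lower barrier, by 1.4 kcal/mol.

In a conductor-like polarizable continuum model of toluene the calculation gives 32.1 kcal/mol for the (methoxycarbonyl)methyl member and 34.1 kcal/mol for the trifluoroacetyl member; the (methoxycarbonyl)methyl member's is the lower by 2.0 kcal/mol.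

Going from the gas phase to the conductor-like model of toluene, the barrier of the (methoxycarbonyl)methyl member moves by -0.1 kcal/mol, that of the trifluoroacetyl member by +0.5 kcal/mol; the gap between the two, counted as the trifluoroacetyl member's barrier less the (methoxycarbonyl)methyl member's, changes from +1.4 kcal/mol to +2.0 kcal/mol, by 0.6 kcal/mol.

Taking the counted pairs of the class together, 150 pairs of 150 reactions, the same change of medium moves a barrier by 0.4 kcal/mol in the median and a pair's gap by 0.3 kcal/mol, sizes without sign; eight of ten gaps move by 0.6 kcal/mol or less; taken over the 98 pairs whose gap is called in the gas phase: the same order in the conductor-like model of toluene in 92, the other order in none, too close to call in 6; this pair is among those counted.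

Should a further pair of this class come up, the gap in the conductor-like model of toluene is estimated as the gap in the gas phase, plus or minus 0.6 kcal/mol in eight cases of ten; against a gap's 0.3 kcal/mol, a barrier's own median move is 0.4 kcal/mol: more, but not twice as much; none of these numbers says how accurate the continuum model is.

This pair's gap moves by 0.6 kcal/mol, within the allowance of 0.6 kcal/mol; the (methoxycarbonyl)methyl member has the lower barrier in the gas phase and in the conductor-like model of toluene alike: the order holds.

How often such an estimate holds was counted on some computed cases of the class; for further cases it may hold less often.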